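`c1co[c:6]([C:8](=[O:5])[N-:7][Br:4])c1`

Each of the five anions has the same reacting core as drawn: C8 bears the carbonyl oxygen O5, the ring carbon C6 and the nitrogen N7, while N7 bears Br4 and the negative charge. The 2-furyl case may stand for all of them: `c1co[c:6]([C:8](=[O:5])[N-:7][Br:4])c1>>c1co[c:6]([N:7]=[C:8]=[O:5])c1.[Br-:4]`. C6-N7 forms, C6-C8 breaks, N7-Br4 breaks, and C8-N7 rises to a double bond, giving an isocyanate and bromide.

What differs is the ring that sits on C8 through C6. The ring of `[O:5]=[C:8]([N-:7][Br:4])[c:6]1ccco1` has five ring atoms. Its oxygen is bonded directly to C6. The other four rings have six ring atoms each. In `CC(=O)c1cc[c:6]([C:8](=[O:5])[N-:7][Br:4])cc1` and `COc1cc[c:6]([C:8](=[O:5])[N-:7][Br:4])cc1` the acetyl and methoxy groups sit on the ring carbon opposite C6. In `[O:5]=[C:8]([N-:7][Br:4])[c:6]1cccnc1` a ring nitrogen stands two bonds from C6. In `O=C([N-]Br)c1cccc(C(F)(F)F)c1` the trifluoromethyl group sits on a ring carbon at that same distance.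

From the structures alone, a forecaster could build an ordering. The forecaster reasoned that C6 would attack N7 as an internal nucleophile and that positive character would build up on C6 and its ring. A ring that supplied electron density at C6 should ease the shift, and a ring that withdrew it should hinder the shift. The forecaster expected the 2-furyl member to have the lowest barrier, with the oxygen lone pair conjugated directly with C6. The 4-methoxyphenyl member should come next, with the methoxy lone pair donating straight toward C6. The 3-(trifluoromethyl)phenyl member should lie above these two, with a group that could only drain the ring inductively. The forecaster judged the 3-pyridyl ring to be poorer in electrons than that one and expected a barrier above it. The 4-acetylphenyl member should have the highest barrier of all, with its carbonyl withdrawing from the very carbon that was expected to bear positive character.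

Energies are needed from here on, and for them the level is ωB97M-V/def2-TZVP//B3LYP-D3(BJ)/ma-def2-SVP (with p functions on hydrogen) in a conductor-like polarizable continuum model of water and the energies are given in electronic energy, unless something else is named; a barrier is counted from the minimum at the reactant end of the path; the geometries were optimised in that medium too. On the barriers themselves, the blind forecast that the barriers would rise in the order the 2-furyl member, the 4-methoxyphenyl member, the 3-(trifluoromethyl)phenyl member, the 3-pyridyl member and the 4-acetylphenyl member does not hold: in rising order of the barrier in electronic energy above the minimum at the reactant end of the path at ωB97M-V/def2-TZVP//B3LYP-D3(BJ)/ma-def2-SVP (with p functions on hydrogen) in a conductor-like polarizable continuum model of water: the 4-methoxyphenyl member, 18.1 kcal/mol; the 4-acetylphenyl member, 20.4 kcal/mol, and the 2-furyl member, 20.5 kcal/mol, and the 3-(trifluoromethyl)phenyl member, 20.9 kcal/mol, and the 3-pyridyl member, 21.0 kcal/mol, about the same. The calculation leaves a range of 2.9 kcal/mol between the lowest and the highest value of the barrier in electronic energy above the minimum at the reactant end of the path at ωB97M-V/def2-TZVP//B3LYP-D3(BJ)/ma-def2-SVP (with p functions on hydrogen) in a conductor-like polarizable continuum model of water in the series.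

What of the step as a whole, from the anion to the isocyanate and bromide? Taking one ring from each drawn type, the calculation gives a reaction energy of -38.2 kcal/mol in electronic energy between the minima at the two ends of the path at ωB97M-V/def2-TZVP//B3LYP-D3(BJ)/ma-def2-SVP (with p functions on hydrogen) in a conductor-like polarizable continuum model of water for the 2-furyl member. Beside it stands a reaction energy of -39.2 kcal/mol in electronic energy between the minima at the two ends of the path at ωB97M-V/def2-TZVP//B3LYP-D3(BJ)/ma-def2-SVP (with p functions on hydrogen) in a conductor-like polarizable continuum model of water for the 3-pyridyl member. The third of these is a reaction energy of -39.8 kcal/mol in electronic energy between the minima at the two ends of the path at ωB97M-V/def2-TZVP//B3LYP-D3(BJ)/ma-def2-SVP (with p functions on hydrogen) in a conductor-like polarizable continuum model of water for the 4-methoxyphenyl member.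

The transition states come next, and for them by bond order is meant the Wiberg bond order in the IAO basis, by charge the IAO charge, at B3LYP-D3(BJ)/ma-def2-SVP (with p functions on hydrogen). The opening question of geometry concerns the bond to bromine: in rising order of the length of N7-Br4 at the transition state: the 2-furyl member, 2.50 Å; the 4-acetylphenyl member, 2.55 Å, and the 4-methoxyphenyl member, 2.55 Å, and the 3-(trifluoromethyl)phenyl member, 2.56 Å, and the 3-pyridyl member, 2.56 Å, about the same. The bond that joins the ring to the carbonyl carbon is the other one to read: in rising order of the length of C6-C8 at the transition state: the 2-furyl member, 1.54 Å; the 4-methoxyphenyl member, 1.58 Å; the 3-(trifluoromethyl)phenyl member, 1.62 Å, and the 3-pyridyl member, 1.62 Å, and the 4-acetylphenyl member, 1.62 Å, about the same.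

Now the charges, beginning in the ring: in rising order of the charge on C6 at the transition state: the 3-pyridyl member, 0.00 e, and the 4-methoxyphenyl member, 0.00 e, about the same; the 3-(trifluoromethyl)phenyl member, 0.04 e, and the 4-acetylphenyl member, 0.05 e, about the same; the 2-furyl member, 0.17 e. At the atom that leaves, in rising order of the charge on Br4 at the transition state: the 3-(trifluoromethyl)phenyl member, -0.70 e, and the 3-pyridyl member, -0.70 e, and the 4-methoxyphenyl member, -0.70 e, and the 4-acetylphenyl member, -0.69 e, about the same; the 2-furyl member, -0.66 e.

How far have the bonds moved at this point? The three forming and breaking bonds have made 39% of their change in bond order on average at the transition state of the 2-furyl member, and the transition state of the 2-furyl member is early. In the computed structure of the methoxy compound, the three forming and breaking bonds have made 40% of their change in bond order on average at the transition state of the 4-methoxyphenyl member, and the transition state of the 4-methoxyphenyl member is central. For the remaining three, the three forming and breaking bonds have made 44% of their change in bond order on average at the transition state of the 4-acetylphenyl member; the three forming and breaking bonds have made 44% of their change in bond order on average at the transition state of the 3-pyridyl member; the three forming and breaking bonds have made 44% of their change in bond order on average at the transition state of the 3-(trifluoromethyl)phenyl member. Their placing on the path is this: the transition state of the 4-acetylphenyl member is central, the transition state of the 3-pyridyl member is central, and the transition state of the 3-(trifluoromethyl)phenyl member is central.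

How evenly do the bonds change? The computed structures have a synchronicity of 0.70 at the transition state of the 2-furyl member and a synchronicity of 0.70 at the transition state of the 4-methoxyphenyl member. The acetyl and pyridine compounds have a synchronicity of 0.74 at the transition state of the 4-acetylphenyl member and a synchronicity of 0.74 at the transition state of the 3-pyridyl member, and the trifluoromethyl compound has a synchronicity of 0.74 at the transition state of the 3-(trifluoromethyl)phenyl member.

Inside single members, the bonds can be set against one another. At the transition state of the 2-furyl member, C6-N7 is less advanced than N7-Br4, and at the transition state of the 2-furyl member, N7-Br4 is further along than C6-C8. N7-Br4 is further along than C6-N7 at the transition state of the 4-acetylphenyl member, and at the transition state of the 4-acetylphenyl member, C6-N7 and C6-C8 are about equally far along.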